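As drawn, the reactant `N#CCC1(CC#N)CC[C:3](=[O+:4][O-:9])[CH2:5]C1` has a six-membered carbon ring with two cyanomethyl groups on one ring carbon. Three ring bonds from that carbon stands C3, the carbon of the carbonyl oxide unit: C3 is doubly bonded to O4, which carries a formal positive charge, and O4 is singly bonded to the terminal O9, which carries a formal negative charge. Next to C3 lies the ring methylene C5, which bears H5 and a second hydrogen. The product is `N#CCC1(CC#N)CC[C:3]([O:4][OH:9])=[CH:5]C1`. As drawn, from left to right, this step is a 1,4-shift of a hydrogen from the syn alkyl group of a carbonyl oxide to its end oxygen. The H5-C5 bond breaks and the H5-O9 bond forms. C5-C3 rises to a double bond, and C3-O4 drops to a single bond. New in the product are a hydroperoxy group on C3, with the former H5 on O9, and a ring alkene in which C5 bears one hydrogen; the formal charges on O4 and O9 are gone. In this class one molecule passes through the saddle point; level, geometries and harmonic frequencies: B3LYP-D3(BJ)/def2-SVP, gas phase; both barriers count from the reactant at its lowest located minimum. Zero-point energy is what a molecule's vibrations keep at absolute zero; a barrier takes in its change from starting point to saddle point. For this step the calculation gives 14.7 kcal/mol in electronic energy and 12.1 kcal/mol with zero-point energy: its correction is -2.6 kcal/mol. 63 steps of the class are counted: their median correction is -2.7 kcal/mol, and four of five run from -3.1 kcal/mol to -2.4 kcal/mol; this step's correction lies inside that range. Taking 2.7 kcal/mol off the electronic barrier of each of these steps gave the one with zero-point energy to within 0.4 kcal/mol in at least four cases in five: the margin to keep. The rule's answer for this step is 12.0 kcal/mol, the calculated barrier 12.1 kcal/mol; they part by 0.1 kcal/mol: inside the margin.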